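We start from the bonds in this step, so let us put it on the board: `c1ccc([C:6]2=[N:4][C@@H:3](c3ccccn3)[CH2:7]2)cc1>>c1ccc([C:6](/[N:4]=[CH:3]/c2ccccn2)=[CH2:7])cc1`.

One bond has to break, and that is C7-C3. No pair of atoms that starts apart ends up bonded, so this step makes no new connection between atoms. The remaining changes lie in the bonds that stay. C7-C6 rises to a double bond. N4-C3 rises to a double bond. C6-N4 drops to a single bond.

The structure on the left has a four-membered ring with one nitrogen in it. Around that ring, C6 carries the phenyl group, C7 is a methylene, and C3 carries one hydrogen and the pyridine ring. On the right, the chain runs from the methylene end through C6 and N4 to C3, and the phenyl group and the pyridine ring stay on their carbons.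

The step drawn here, read from left to right, is a four-electron ring opening of a 1-azetine.

Now we have questions for the board. How high is the saddle point between these two ends? How far does that figure move when the structures stay put and only the method of scoring them changes? What does a continuum medium do to it? And where does the path end, measured against its start?

We settle the convention here: what follows is electronic energy at ωB97M-V/def2-TZVP on geometries from B3LYP-D3(BJ)/def2-SVP in the gas phase wherever nothing else is named, with each barrier counted from the reactant at its lowest located minimum. On that footing, the calculation finds a barrier in electronic energy above the reactant at its lowest located minimum at ωB97M-V/def2-TZVP//B3LYP-D3(BJ)/def2-SVP in the gas phase that comes to 32.7 kcal/mol.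

Let us keep the same structures and score them in other ways. On the geometries optimised at B3LYP-D3(BJ)/def2-SVP, the saddle point's and those of the minima on both sides, the barrier in electronic energy above the reactant at its lowest located minimum in the gas phase comes to 28.5 kcal/mol at B3LYP-D3(BJ)/def2-SVP, 28.7 kcal/mol at B3LYP-D3(BJ)/6-31G(d), 31.8 kcal/mol at M06-2X/def2-TZVP, 33.7 kcal/mol at ωB97X-D/6-311+G(d,p) and 32.7 kcal/mol at ωB97M-V/def2-TZVP.

We can now take each entry against the level that produced the geometries. Going from B3LYP-D3(BJ)/def2-SVP to B3LYP-D3(BJ)/6-31G(d)//B3LYP-D3(BJ)/def2-SVP, in electronic energy in the gas phase, moves the barrier, counted from the reactant at its lowest located minimum, by 0.2 kcal/mol, which counts as about the same. Next on the board, going from B3LYP-D3(BJ)/def2-SVP to M06-2X/def2-TZVP//B3LYP-D3(BJ)/def2-SVP, in electronic energy in the gas phase, raises the barrier, counted from the reactant at its lowest located minimum, by 3.3 kcal/mol. The third entry reads the same way: going from B3LYP-D3(BJ)/def2-SVP to ωB97X-D/6-311+G(d,p)//B3LYP-D3(BJ)/def2-SVP, in electronic energy in the gas phase, raises the barrier, counted from the reactant at its lowest located minimum, by 5.2 kcal/mol.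

The medium comes last, with two continuum models for each of two solvents. Going from the gas phase to a conductor-like polarizable continuum model of acetonitrile at B3LYP-D3(BJ)/def2-SVP, in electronic energy, moves the barrier, counted from the reactant at its lowest located minimum, by 0.2 kcal/mol, which counts as about the same. With the second model, going from the gas phase to the SMD (solvation model based on density) continuum model of acetonitrile at B3LYP-D3(BJ)/def2-SVP, in electronic energy, moves the barrier, counted from the reactant at its lowest located minimum, by 1.0 kcal/mol, which counts as about the same. We then change the solvent. Going from the gas phase to a conductor-like polarizable continuum model of toluene at B3LYP-D3(BJ)/def2-SVP, in electronic energy, moves the barrier, counted from the reactant at its lowest located minimum, by 0.1 kcal/mol, which counts as about the same. With the second model again, going from the gas phase to the SMD (solvation model based on density) continuum model of toluene at B3LYP-D3(BJ)/def2-SVP, in electronic energy, moves the barrier, counted from the reactant at its lowest located minimum, by 0.8 kcal/mol, which counts as about the same.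

That leaves the far end of the path, the open chain on the right.

The step shows a reaction energy of -6.6 kcal/mol in electronic energy between the minima at the two ends of the path at B3LYP-D3(BJ)/def2-SVP in the gas phase.

The calculation also finds a reaction energy of -1.3 kcal/mol in electronic energy between the minima at the two ends of the path at ωB97M-V/def2-TZVP//B3LYP-D3(BJ)/def2-SVP in the gas phase.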